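Student: How close can somebody come to this transition state who has only the drawn structures to go on?

The forecaster could see the two reactants, the product, the list of bonds that change and the method that was to be used; no energy, no distance and no bond order of the calculation lay before it. To fix the names, partner A is `N#CC[N:9]=[N+:7]=[N-:1]`, which bears N1, N7 and N9, and partner B is `[CH2:5]=[CH:4]C1CCC1`, which bears C4 and C5. As drawn, N9 carries the cyanomethyl group and N1 is the free end of the chain of three nitrogen atoms. C5 is the methylene end of the vinyl group, and C4 carries the cyclobutyl ring. N9-C5 forms and N1-C4 forms, and a ring of three nitrogen and two carbon atoms results in `N#CCN1C[C@@H](C2CCC2)N=N1`.

From this the forecaster reasoned toward a barrier. It thought that the alkene carries only the cyclobutyl group and would therefore offer little electronic driving force. The cyanomethyl group was expected to pull electron density from the azide and to push the barrier up somewhat. For the distances, the forecaster argued that the unsubstituted C5 should be easy for N9 to reach, so that this contact would be the shorter of the two. The approach of N1 to the substituted C4 was expected to give the longer contact. On the look of the saddle point, the forecaster reasoned that two pi bonds would be traded for two sigma bonds with a release of energy, and it concluded that the transition state should be early.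

Now to the geometry of the optimised saddle point, where the reacting atoms form a ring of five atoms. At the methylene end the structure has an N9-C5 distance of 2.17 Å at the transition state. For that contact, the forecast of 2.10 Å for N9-C5 is 0.07 Å shorter than the calculated value and counts as a hit. At the cyclobutyl-bearing carbon stands an N1-C4 distance of 2.18 Å. The forecast of 2.25 Å for N1-C4 is 0.07 Å longer than the calculated value and counts as a hit.

The next question is how far the bonding has changed at this point. A word on definitions: bond orders are Wiberg bond orders in the IAO basis and charges are IAO charges, at B3LYP-D3(BJ)/def2-SVP. Between the two partners the calculation finds a bond order of 0.32 for N9-C5 at the transition state and a bond order of 0.33 for N1-C4. Within the alkene there is a bond order of 1.56 for C5-C4. Counted as progress, on average the two forming bonds stand at 33% of their change in bond order. As to the place of the saddle point on the path, the blind forecast that the transition state would be early holds: the saddle point is early.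

What remains is the height of the climb. The convention for the energies is this: barriers are counted from the complex of the two partners; unless something else is named they are given in electronic energy, in the gas phase, at ωB97M-V/def2-TZVP//B3LYP-D3(BJ)/def2-SVP. Counted from the separated molecules instead, the 21.5 kcal/mol of electronic energy to distort partner A, the 6.1 kcal/mol of electronic energy to distort partner B and the electronic interaction energy of -16.3 kcal/mol between them add up to the barrier of 11.3 kcal/mol in electronic energy above the separated molecules at B3LYP-D3(BJ)/def2-SVP in the gas phase. From the complex, the path passes over a barrier in electronic energy above the complex of the two partners at ωB97M-V/def2-TZVP//B3LYP-D3(BJ)/def2-SVP in the gas phase that comes to 21.8 kcal/mol. Concerning that height, the blind forecast of 20.0 kcal/mol for the barrier in electronic energy above the complex of the two partners at ωB97M-V/def2-TZVP//B3LYP-D3(BJ)/def2-SVP in the gas phase lies 1.8 kcal/mol under the calculated value and counts as a hit.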